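Let us put the structures on the board. The forecaster thought at once of a shift around a cycle of six atoms. We draw the reactant `C[Si](C)(C)C[C:9]([S:3][CH2:5][CH:8]=[CH2:6])=[CH2:1]` and next to it the product `C[Si](C)(C)C[C:9](=[S:3])[CH2:1][CH2:6][CH:8]=[CH2:5]`. On one side of the sulfur we have S3, C9 and C1, on the other C5, C8 and C6. Reading the two drawings against each other, C1-C6 forms and S3-C5 breaks. C9-S3 rises to a double bond, and so does C5-C8. C1-C9 drops to a single bond, and C8-C6 does likewise. The trimethylsilylmethyl group hangs on C9, and both C1 and C6 are plain methylene ends. The reacting atoms form a ring of six atoms at the transition state, and the shape is a chair.

Now we follow the reasoning from the structures alone. The forecaster reasoned that the bond from sulfur to the allyl carbon is long and weak, so that breaking it should cost less than in an oxygen analogue. The forecaster argued that the new double bond from carbon to sulfur is a poor one, so that the pull toward the product should be small. On that ground it expected a transition state that would not be pushed toward the reactant side. The forecaster judged that the silyl-bearing group lies away from the two ends that change, and it expected this group to ease the barrier slightly and to leave the geometry alone. For the barrier it guessed a value below that of an oxygen analogue. For the geometry it expected the forming carbon-carbon contact to be still wide open. The forecaster pictured the breaking bond as stretched from an already long start. It concluded that the saddle point would be a balanced one.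

So much for the whiteboard guesswork; we turn to the optimised structures, and we begin with geometry. In the product the new bond is an ordinary one, with C1-C6 at 1.55 Å at the product end of the path. At the saddle point we find C1-C6 at 2.16 Å at the transition state. The forecast of 2.45 Å for C1-C6 was 0.29 Å too long. Then the bond to sulfur. It starts out as S3-C5 at 1.84 Å at the reactant end of the path, and on top of the path we have S3-C5 at 2.33 Å at the transition state. On this second distance, the forecast of 2.35 Å for S3-C5 was 0.02 Å too long, which counts as a hit.

How high is the climb? We need a convention here: what follows is electronic energy at ωB97M-V/def2-TZVP on geometries from B3LYP-D3(BJ)/def2-SVP in the gas phase wherever nothing else is named, with each barrier counted from the minimum at the reactant end of the path. We also want to see how the functionals spread, and the barrier in electronic energy above the minimum at the reactant end of the path in the gas phase, always with the saddle point and the minima on both sides as optimised at B3LYP-D3(BJ)/def2-SVP, comes to 19.4 kcal/mol at B3LYP-D3(BJ)/def2-SVP, 20.3 kcal/mol at B3LYP-D3(BJ)/def2-TZVP, 22.6 kcal/mol at M06-2X/6-311+G(d,p), 24.9 kcal/mol at ωB97X-D/def2-SVP and 25.6 kcal/mol at ωB97M-V/def2-TZVP. For the height of the saddle point, then, the blind forecast of 22.0 kcal/mol for the barrier in electronic energy above the minimum at the reactant end of the path at ωB97M-V/def2-TZVP//B3LYP-D3(BJ)/def2-SVP in the gas phase was 3.6 kcal/mol too low. Across the whole step the calculation gives a reaction energy of -5.9 kcal/mol in electronic energy between the minima at the two ends of the path at ωB97M-V/def2-TZVP//B3LYP-D3(BJ)/def2-SVP in the gas phase.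

What is left is the look of the transition state, and how far the bonds have come. A word on definitions: charges are IAO charges and bond orders are Wiberg bond orders in the IAO basis, at B3LYP-D3(BJ)/def2-SVP. The two bonds that form and break appear as C1-C6 with a bond order of 0.41 at the transition state and S3-C5 with a bond order of 0.47. Around the rest of the six-atom ring we read C9-S3 with a bond order of 1.33, C5-C8 with a bond order of 1.44 and C1-C9 with a bond order of 1.47. The ring closes with C8-C6 with a bond order of 1.47. In terms of progress, C1-C6 stands at 42% of its change in bond order, and S3-C5 stands at 51% of its change in bond order. Over the pair, the two forming and breaking bonds have made 46% of their change in bond order on average. All six changes go into a synchronicity of 0.90 at the transition state, and the path has a single stage. Where along the path does that place the saddle point? The blind forecast that the transition state would be central holds: the saddle point is central.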